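`O=[c:4]1[o:3][n:1][c:5](-[c:6]2ccccc2Cc2ccccc2)[o:8]1>>O=[C:4]=[O:3].c1ccc(Cc2cccc[c:6]2[N:1]=[C:5]=[O:8])cc1`

`CC(=O)N(C)c1cccc[c:6]1-[c:5]1[n:1][o:3][c:4](=O)[o:8]1>>CC(=O)N(C)c1cccc[c:6]1[N:1]=[C:5]=[O:8].O=[C:4]=[O:3]`

Taken from left to right as drawn, the one reaction is a loss of carbon dioxide from a dioxazolone to an isocyanate (the Lossen type) and so is the other.

One group separates the two reactions: the benzyl group of the benzyl member is replaced by the acetyl(methyl)amino group in the acetyl(methyl)amino member. The left-hand side of each reaction is a single molecule, a five-membered dioxazolone ring joined to a benzene ring. The dioxazolone ring runs through C4, O3, N1, C5 and O8; C4 also carries a carbonyl oxygen, and C5 is bonded to the benzene carbon C6. The right-hand side of each reaction holds two molecules: carbon dioxide, which contains C4 and O3 with the carbonyl oxygen, and an isocyanate, in which C6 carries the chain N1, C5, O8. In both members, C6-N1 forms, while C6-C5, N1-O3 and C4-O8 break. C5-O8 rises to a double bond, and O3-C4 rises to a double bond. The changed group sits on the benzene carbon next to C6, on both sides of each reaction, and is bonded to no atom whose bonds change. Its atom on that ring carbon is the methylene carbon in the benzyl member and the nitrogen in the acetyl(methyl)amino member. On the left-hand side, the neighbouring C6 carries the dioxazolone ring; on the right-hand side, it carries N1.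

Reaction energies are ranked with their signs, the more negative being the lower, and not ranked at 1.0 kcal/mol or less apart; both reaction energies are defined alike: the difference between the separate, relaxed molecules of the two sides, with the left-hand side subtracted; neither the kind of energy nor the level changes: each number is an electronic reaction energy at B3LYP-D3(BJ)/def2-SVP; the same structures, those optimised in the gas phase, are used in both media. In the gas phase, -42.9 kcal/mol is computed as the reaction energy of the benzyl member, -45.2 kcal/mol as that of the acetyl(methyl)amino member; the difference comes to 2.3 kcal/mol, and the lower value belongs to the acetyl(methyl)amino member. The reaction energies in a conductor-like polarizable continuum model of toluene are -42.5 kcal/mol (the benzyl member) and -44.7 kcal/mol (the acetyl(methyl)amino member); the two differ by 2.2 kcal/mol, with the acetyl(methyl)amino member the lower. The difference, the acetyl(methyl)amino member's reaction energy less the benzyl member's, is what a formal exchange would cost or give: the acetyl(methyl)amino member's reaction forwards together with the benzyl member's backwards. The benzyl member's reaction energy shifts by +0.4 kcal/mol between the gas phase and the conductor-like model of toluene; the acetyl(methyl)amino member's shifts by +0.5 kcal/mol; with its sign, the difference is -2.3 kcal/mol before and -2.2 kcal/mol after the change, 0.1 kcal/mol apart. In this class, where 269 pairs of 190 reactions are counted, the median shift of a reaction energy is 0.6 kcal/mol in size, the median change of a difference 0.1 kcal/mol; eight in ten differences change by 0.3 kcal/mol or less; for the 104 pairs that can be ranked in the gas phase, the ranking in the conductor-like model of toluene is the same in 100, reversed in none and too close to call in 4; this pair was itself counted. For a pair of the class that was not counted, carry the difference in the gas phase over unchanged; eight times out of ten the difference in the conductor-like model of toluene lies within 0.3 kcal/mol of that; the ranking is kept in 100 of 104 ranked pairs; for a single reaction energy the median shift is 0.6 kcal/mol, two times the difference's 0.1 kcal/mol or more; the counts compare one setting with the other and give no verdict on the continuum model. For this pair the rule is off by 0.1 kcal/mol, a miss within the 0.3 kcal/mol that covers eight pairs in ten; the ranking is the same both times: the acetyl(methyl)amino member lies lower in the gas phase and in the conductor-like model of toluene.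

How often such an estimate holds was counted on some computed cases of the class; for further cases it may hold less often.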